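Let us start with what stands on the board: `C[Se:4]c1cccc(Cl)c1.C[C:2](=[O:3])[O:5][OH:8]>>C[Se@@:4](c1cccc(Cl)c1)=[O:8].C[C:2]([OH:3])=[O:5]`. Se4 carries a methyl group and a phenyl ring with a chlorine meta to the selenium. The other partner holds a chain of two oxygens, with H8 on O8 and with O5 joined to C2, and C2 carries a methyl group and a double bond to O3. Reading across the arrow, Se4-O8 forms and O8-O5 breaks. O8-H8 breaks and H8-O3 forms. C2-O3 drops to a single bond, and O5-C2 rises to a double bond. As drawn, from left to right, this step is an oxidation of a selenide to the selenoxide by a peracid.

We locate the saddle point of this step and the minima on both sides at B3LYP-D3(BJ)/def2-SVP in the gas phase, and every other level on our list is a single point on those geometries. That leaves two questions open. How high is this saddle point above the complex of the two partners? And how far does that height differ from one level to the next? We fix the convention now: unless something else is named, barriers are counted from the complex of the two partners and given in electronic energy, in the gas phase, at B3LYP-D3(BJ)/def2-SVP.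

We take the shifts ahead of the heights, one line of the board for each level. The first line keeps the basis set of the geometry's own level, and in the calculation from B3LYP-D3(BJ)/def2-SVP to B3LYP/def2-SVP//B3LYP-D3(BJ)/def2-SVP the barrier, counted from the complex of the two partners, falls by 4.5 kcal/mol; both barriers are in electronic energy in the gas phase. The second line keeps the functional of the geometry's own level and changes its basis set, and from B3LYP-D3(BJ)/def2-SVP to B3LYP-D3(BJ)/def2-TZVP//B3LYP-D3(BJ)/def2-SVP the barrier, counted from the complex of the two partners, falls by 3.3 kcal/mol; both barriers are in electronic energy in the gas phase. On the third line functional and basis set both change, and from B3LYP-D3(BJ)/def2-SVP to M06-2X/6-31G(d)//B3LYP-D3(BJ)/def2-SVP the barrier, counted from the complex of the two partners, rises by 11.7 kcal/mol; both barriers are in electronic energy in the gas phase. The fourth line changes both as well, and from B3LYP-D3(BJ)/def2-SVP to ωB97M-V/def2-TZVP//B3LYP-D3(BJ)/def2-SVP the barrier, counted from the complex of the two partners, rises by 7.8 kcal/mol; both barriers are in electronic energy in the gas phase. The fifth line keeps the basis set again, and from B3LYP-D3(BJ)/def2-SVP to ωB97X-D/def2-SVP//B3LYP-D3(BJ)/def2-SVP the barrier, counted from the complex of the two partners, rises by 8.9 kcal/mol; both barriers are in electronic energy in the gas phase.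

With the shifts written down, we turn to the heights themselves, line by line. In the calculation, the barrier in electronic energy above the complex of the two partners in the gas phase, always with the saddle point and the minima on both sides as optimised at B3LYP-D3(BJ)/def2-SVP, comes to 14.3 kcal/mol at B3LYP-D3(BJ)/def2-SVP, 9.8 kcal/mol at B3LYP/def2-SVP, 11.0 kcal/mol at B3LYP-D3(BJ)/def2-TZVP, 26.0 kcal/mol at M06-2X/6-31G(d), 22.1 kcal/mol at ωB97M-V/def2-TZVP and 23.2 kcal/mol at ωB97X-D/def2-SVP.

Now the two ends of the path, in that same order of levels. We open with a -33.3 kcal/mol reaction energy in electronic energy between the minima at the two ends of the path at B3LYP-D3(BJ)/def2-SVP in the gas phase. The first line of the board carries a -34.7 kcal/mol reaction energy in electronic energy between the minima at the two ends of the path at B3LYP/def2-SVP//B3LYP-D3(BJ)/def2-SVP in the gas phase, and the second carries a -38.9 kcal/mol reaction energy in electronic energy between the minima at the two ends of the path at B3LYP-D3(BJ)/def2-TZVP//B3LYP-D3(BJ)/def2-SVP in the gas phase. The third line holds a -27.6 kcal/mol reaction energy in electronic energy between the minima at the two ends of the path at M06-2X/6-31G(d)//B3LYP-D3(BJ)/def2-SVP in the gas phase. The fourth line holds a -36.1 kcal/mol reaction energy in electronic energy between the minima at the two ends of the path at ωB97M-V/def2-TZVP//B3LYP-D3(BJ)/def2-SVP in the gas phase. The fifth line holds a -32.8 kcal/mol reaction energy in electronic energy between the minima at the two ends of the path at ωB97X-D/def2-SVP//B3LYP-D3(BJ)/def2-SVP in the gas phase.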